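`F[C:9]1=[CH:1][CH2:6][CH:2]=[CH:4][CH2:3]1>>F[c:9]1[cH:1][cH:6][cH:2][cH:4][cH:3]1.[H][H]`

`N#Cc1cccc([C:9]2=[CH:1][CH2:6][CH:2]=[CH:4][CH2:3]2)c1>>N#Cc1cccc(-[c:9]2[cH:1][cH:6][cH:2][cH:4][cH:3]2)c1.[H][H]`

Each of the two reactions drawn here, read from left to right, is a loss of dihydrogen from a cyclohexa-1,4-diene to an arene.

The single change between the two structures is the group on C9: a fluorine atom in the fluoro member, a 3-cyanophenyl group in the 3-cyanophenyl member. In each member the reactant is a six-membered carbon ring with two double bonds, C1-C9 and C4-C2, kept apart by two methylene carbons, C6 and C3. C6 carries H6 and C3 carries H3, and each of these carbons keeps one further hydrogen. In both reactions one bond forms, H6-H3, and two break, H6-C6 and C3-H3. C6-C1, C6-C2, C9-C3 and C3-C4, drawn single in the reactant, gain double-bond character. C9 takes part in none of the three bonds that form or break; it stands next to C3, and C1 separates it from C6. In the 3-cyanophenyl member the aryl ring is attached to C9 through one ring carbon, and the cyano group stands meta to that link. The fluoro member gives fluorobenzene, and the 3-cyanophenyl member gives a biphenyl with the cyano group in that same meta position. Each reaction also gives dihydrogen, made of H6 and H3.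

A gap is called only where it is larger than 1.0 kcal/mol; a barrier means, for both members, the height above the reactant at its lowest located minimum; all barriers here are electronic energies in the gas phase; both levels use one set of geometries, optimised at B3LYP-D3(BJ)/def2-SVP. At B3LYP-D3(BJ)/def2-SVP the barrier is 50.2 kcal/mol for the fluoro member and 46.4 kcal/mol for the 3-cyanophenyl member, a gap of 3.8 kcal/mol with the 3-cyanophenyl member as the lower. At B3LYP-D3(BJ)/def2-TZVP one finds a barrier of 50.9 kcal/mol for the fluoro member and of 46.5 kcal/mol for the 3-cyanophenyl member; the gap is 4.4 kcal/mol, and the lower barrier is the 3-cyanophenyl member's. Going from B3LYP-D3(BJ)/def2-SVP to B3LYP-D3(BJ)/def2-TZVP, the barrier of the fluoro member moves by +0.7 kcal/mol, that of the 3-cyanophenyl member by +0.1 kcal/mol; the 3-cyanophenyl member's barrier less the fluoro member's makes a gap of -3.8 kcal/mol before the change and of -4.4 kcal/mol after, a move of 0.6 kcal/mol. Over 107 counted pairs, made of 71 reactions of this class, the same change of level moves a barrier by 0.4 kcal/mol in the median and a pair's gap by 0.1 kcal/mol, sizes without sign; eight of ten gaps move by 0.4 kcal/mol or less; of the 45 pairs whose gap is called at B3LYP-D3(BJ)/def2-SVP, the order at B3LYP-D3(BJ)/def2-TZVP is the same in 41, the reverse in none and too close to call in 4; the count takes in this pair too. Where a further pair of the class comes in, the gap at B3LYP-D3(BJ)/def2-TZVP is usually found within 0.4 kcal/mol of the gap at B3LYP-D3(BJ)/def2-SVP; a single barrier is another matter: its median move, 0.4 kcal/mol, is at least twice the gap's, 0.1 kcal/mol; these numbers leave aside how near either level comes to the truth. Here the gap moves by 0.6 kcal/mol, which is beyond the allowance of 0.4 kcal/mol; the pair's order holds: the 3-cyanophenyl member has the lower barrier at B3LYP-D3(BJ)/def2-SVP and at B3LYP-D3(BJ)/def2-TZVP.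

How often such an estimate holds was counted on some computed cases of the class; for further cases it may hold less often.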